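`CC[S@@:3](=[O:8])[S:5][CH3:7]`

Let us look at what hangs on the atoms we care about. S3 carries an ethyl group and the doubly bonded oxygen O8, and S3 is joined to S5. S5 carries the methyl carbon C7, and H7 is one of the hydrogens on C7. We write the step out: `CC[S@@:3](=[O:8])[S:5][CH3:7]>>CC[S:3][OH:8].[S:5]=[CH2:7]`. As drawn, from left to right, this step is a syn elimination of a thiosulfinate over five centres, giving a thiocarbonyl compound and a sulfenic acid.

Reading the two sides, the H7-O8 bond forms, the H7-C7 bond breaks and the S5-S3 bond breaks. C7-S5 gains double-bond character and S3-O8 drops to a single bond. The reacting atoms at the transition state form a ring of five atoms.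

The forecaster reasoned that the sulfur-sulfur bond would be weak, which should ease both the ring closure and the cleavage. It thought the hydrogen transfer from carbon to oxygen would be costly in a five-membered arrangement, but it expected the polarity of the sulfinyl group to help. For the overall energy, the forecaster reasoned that the products would trade a sulfur-sulfur bond and a carbon-hydrogen bond for an oxygen-hydrogen bond and a carbon-sulfur pi bond. It judged the oxygen-hydrogen bond to be strong and the pi bond to be weak, and it expected the step to be uphill.

How high is the saddle point? To fix our terms, barriers are counted from the reactant at its lowest located minimum; unless something else is named they are given in electronic energy, in the gas phase, at ωB97M-V/def2-TZVP//B3LYP-D3(BJ)/def2-SVP. The calculation arrives at a barrier in electronic energy above the reactant at its lowest located minimum at ωB97M-V/def2-TZVP//B3LYP-D3(BJ)/def2-SVP in the gas phase that comes to 28.1 kcal/mol. The blind forecast of 31.0 kcal/mol for the barrier in electronic energy above the reactant at its lowest located minimum at ωB97M-V/def2-TZVP//B3LYP-D3(BJ)/def2-SVP in the gas phase came out 2.9 kcal/mol too high.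

Now we walk through the kinds of energy. Zero-point energy comes on next, and there we have a barrier in electronic energy with zero-point energy above the reactant at its lowest located minimum at ωB97M-V/def2-TZVP//B3LYP-D3(BJ)/def2-SVP in the gas phase that comes to 24.9 kcal/mol.

The enthalpy of activation is the heat content of the saddle point minus that of the reactant, with zero-point and thermal energy included in both.

Our next entry is a barrier in enthalpy above the reactant at its lowest located minimum at ωB97M-V/def2-TZVP//B3LYP-D3(BJ)/def2-SVP in the gas phase that comes to 24.4 kcal/mol. Free energy comes next with a barrier in free energy (harmonic, 1 atm) above the reactant at its lowest located minimum at ωB97M-V/def2-TZVP//B3LYP-D3(BJ)/def2-SVP in the gas phase that comes to 25.3 kcal/mol. With the low modes treated and the other standard state, we write a barrier in free energy (low modes after Grimme, 1 M) above the reactant at its lowest located minimum at ωB97M-V/def2-TZVP//B3LYP-D3(BJ)/def2-SVP in the gas phase that comes to 25.2 kcal/mol.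

Now we keep the structures and change the method. Keeping the structures of the saddle point and of the minima on both sides as B3LYP-D3(BJ)/def2-SVP gave them, the barrier in electronic energy above the reactant at its lowest located minimum in the gas phase is 17.5 kcal/mol at B3LYP-D3(BJ)/def2-SVP, 20.7 kcal/mol at M06-2X/6-311+G(d,p), 25.9 kcal/mol at M06-2X/def2-TZVP, 23.4 kcal/mol at ωB97X-D/6-311+G(d,p) and 28.1 kcal/mol at ωB97M-V/def2-TZVP.

Continuum solvent comes last on the board. Going from the gas phase to a conductor-like polarizable continuum model of acetonitrile at B3LYP-D3(BJ)/def2-SVP, in electronic energy, raises the barrier, counted from the reactant at its lowest located minimum, by 1.3 kcal/mol.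

Where does the step lead? We find a reaction energy in electronic energy between the minima at the two ends of the path at ωB97M-V/def2-TZVP//B3LYP-D3(BJ)/def2-SVP in the gas phase that comes to 22.7 kcal/mol. As for where the step ends, the blind forecast of 14.0 kcal/mol for the reaction energy in electronic energy between the separate, relaxed molecules of the two sides at ωB97M-V/def2-TZVP//B3LYP-D3(BJ)/def2-SVP in the gas phase came out 11.8 kcal/mol too low.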